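`CC[N:1]=[N+:9]=[N-:5].COC(=O)CC[C:2]#[CH:8]>>CC[n:1]1[n:9][n:5][cH:8][c:2]1CCC(=O)OC`

`CC[N:1]=[N+:9]=[N-:5].COC(=O)OC[C:2]#[CH:8]>>CC[n:1]1[n:9][n:5][cH:8][c:2]1COC(=O)OC`

The two reactions drawn here belong to one class: read from left to right, each is a 1,3-dipolar cycloaddition of an azide to an alkyne.

One atom is the single change between the two structures: the (methoxycarbonyl)methyl member has a methylene carbon next to the carbonyl carbon, and the methoxycarbonyloxy member has an oxygen in that spot. That makes the alkyne of the (methoxycarbonyl)methyl member a methyl ester and the alkyne of the methoxycarbonyloxy member a methyl carbonate. The azide is ethyl azide in both: a chain of N1, N9 and N5, with the ethyl group on N1, the formal plus charge on N9 and the formal minus charge on N5. Both alkynes are terminal: C8 carries the hydrogen, C2 carries the chain. In both reactions N1-C2 forms and N5-C8 forms, and no bond breaks as drawn. C2-C8 is a triple bond in the alkyne and a ring bond in the product. Now the placing of the changed group: C2 bears a methylene carbon in both members, and the group named in each member hangs on that methylene, one carbon away from C2. None of its atoms is a reacting atom. Each product is a five-membered triazole ring. It has the ethyl group on N1, hydrogen on C8 and the chain on C2.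

One set of geometries, from B3LYP-D3(BJ)/def2-SVP, serves both kinds of energy, and the harmonic frequencies come from there too; a barrier means, for both members, the height above the separated molecules; the barriers are told at B3LYP-D3(BJ)/def2-SVP, in the gas phase, all of them; at 1.0 kcal/mol or less a gap counts as too close to call; zero-point-corrected means that the zero-point energy of the harmonic vibrations is added to the electronic energy.

In electronic energy one finds a barrier of 12.6 kcal/mol for the (methoxycarbonyl)methyl member and of 10.8 kcal/mol for the methoxycarbonyloxy member: the methoxycarbonyloxy member has the lower one, by 1.8 kcal/mol.

In the zero-point-corrected energy the barrier is 13.7 kcal/mol for the (methoxycarbonyl)methyl member and 11.9 kcal/mol for the methoxycarbonyloxy member, a gap of 1.8 kcal/mol with the methoxycarbonyloxy member as the lower.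

From electronic energy to the zero-point-corrected energy the (methoxycarbonyl)methyl member's barrier moves by +1.1 kcal/mol and the methoxycarbonyloxy member's by +1.1 kcal/mol: taken as the methoxycarbonyloxy member's barrier less the (methoxycarbonyl)methyl member's, the gap is -1.8 kcal/mol before the change and after, no move to the tenth.

With 420 pairs of 327 reactions of this class counted, the median size of a barrier's move is 0.7 kcal/mol, that of a gap's move 0.1 kcal/mol; 0.2 kcal/mol or less holds for eight of ten gaps; among the 226 pairs with a called gap in electronic energy the order is the same in the zero-point-corrected energy for 208, the other way round for none and too close to call for 18; the count holds this pair too.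

If a further pair of this class is in question, the gap in the zero-point-corrected energy is usually found within 0.2 kcal/mol of the gap in electronic energy; against a gap's 0.1 kcal/mol, a barrier's own median move is 0.7 kcal/mol: twice as much or more; none of these numbers says how accurate the harmonic treatment is.

With 0.0 kcal/mol, the move of this pair's gap lies within the 0.2 kcal/mol that eight of ten keep; the pair's order holds: the methoxycarbonyloxy member has the lower barrier in electronic energy and in the zero-point-corrected energy.

How often such an estimate holds was counted on some computed cases of the class; for further cases it may hold less often.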